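Which bonds have to be made and broken in `C/[N+:3]([CH2-:2])=[CH:1]/[C:8](C)=[O:5].C[C:4]#[C:7]Br>>C[N:3]1[CH2:2][C:7](Br)=[C:4](C)[C@H:1]1[C:8](C)=[O:5]`? As drawn, from left to right, this step is a 1,3-dipolar cycloaddition of an azomethine ylide to an alkyne.

Two bonds form, C1-C4 and C2-C7. No bond breaks in the drawing, and the product holds every atom of both molecules. C4-C7, the triple bond of the alkyne, drops to a double bond.

What does the ylide bring to these bonds? Its reacting ends are C1 and C2, and N3 stands between them. N3 carries a methyl group and a formal positive charge. It is joined to C2, a methylene carbon with a formal negative charge, and by a double bond to C1. C1 bears one hydrogen and an acetyl group, whose carbonyl carbon is C8 and whose oxygen is O5; a methyl group completes C8.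

What does the alkyne bring? It has two reacting carbons. C4 bears a methyl group and C7 bears a bromine atom.

Which end meets which? C1, the carbon with the acetyl group, bonds to C4, the carbon with the methyl group. C2, the methylene end, bonds to C7, the carbon with the bromine atom.

What is new in the product? A ring of five atoms closes through N3, C2, C7, C4 and C1, and its one double bond is C4-C7. C1 is a stereocentre that bears the hydrogen and the acetyl group. N3 has three single bonds and no formal charge, and the product is neutral throughout.

The geometries come from B3LYP-D3(BJ)/def2-SVP; the barriers, electronic energies in the gas phase, count from the separated molecules. From B3LYP/def2-SVP to B3LYP-D3(BJ)/def2-SVP this step's barrier goes from 12.4 kcal/mol to 3.0 kcal/mol: by -9.4 kcal/mol. For that change the class's median is -7.8 kcal/mol over 49 steps computed alike; eight of ten lie between -9.4 kcal/mol and -6.9 kcal/mol; this step lies at the lower edge of that span. The barrier at B3LYP/def2-SVP with the class's median added came within 1.6 kcal/mol of the barrier at B3LYP-D3(BJ)/def2-SVP in eight of ten or more of these steps: allow for as much on a next step of the class. For this step the sum is 4.6 kcal/mol and the barrier at B3LYP-D3(BJ)/def2-SVP 3.0 kcal/mol: 1.6 kcal/mol apart, within the allowance; without the median added the miss is 9.4 kcal/mol; this step is itself among the 49 steps counted.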